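`C[C:4](=O)[O:9]/[C:1](C)=[N:7]/c1cccnc1`

The bonds at stake are N7-C4, to be made, and O9-C4, to be broken, in the reaction `C[C:4](=O)[O:9]/[C:1](C)=[N:7]/c1cccnc1>>C[C:4](=O)[N:7](c1cccnc1)[C:1](C)=[O:9]`. The step drawn here, read from left to right, is a Mumm rearrangement. On the left stands a molecule in which one oxygen, O9, links two carbons. C4 is the carbonyl carbon of an acetyl group: besides O9 it carries a methyl group and a doubly bonded oxygen. C1 is an imine-type carbon: it carries a methyl group, is singly bonded to O9 and doubly bonded to N7. N7 has two partners in this molecule, C1 and a pyridine ring, and the ring is attached through a carbon separated from the ring nitrogen by one further carbon. On the right stands an imide: N7 has three partners, the pyridine ring, C1 and C4, and C1 and C4 are each a carbonyl carbon bearing a methyl group. N7-C4 is the new bond and O9-C4 is lost; C4 passes from O9 to N7. C1-O9 rises to a double bond. O9 is the carbonyl oxygen on C1 in the product. C1-N7 drops to a single bond. By reaction energy is meant the difference between the reactant and the product, each at its lowest located minimum; both levels are run on one set of geometries, from B3LYP-D3(BJ)/def2-SVP; the energies are electronic, in the gas phase. This step's reaction energy reads -13.7 kcal/mol at B3LYP-D3(BJ)/def2-SVP and -11.8 kcal/mol at ωB97M-V/def2-TZVP, a shift of +1.9 kcal/mol. For this class (147 counted steps), shifts run from +1.5 kcal/mol to +3.1 kcal/mol in eight cases of ten, with a median of +2.3 kcal/mol; among those counted, this step lies inside that span. For a further step of this class, the reaction energy at ωB97M-V/def2-TZVP is estimated as the one at B3LYP-D3(BJ)/def2-SVP plus 2.3 kcal/mol, allowing 0.8 kcal/mol (how far the span above reaches from its median); that margin is on the change of level alone. For this step the rule yields -13.7 kcal/mol plus 2.3 kcal/mol, that is -11.4 kcal/mol; at ωB97M-V/def2-TZVP the calculation gives -11.8 kcal/mol; the difference, 0.4 kcal/mol, is inside the margin.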